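Question: for the rearrangement `Brc1ccc([C@@H:8]([C:7]#[CH:1])[O:4][CH:2]=[CH2:5])cc1>>Brc1ccc([CH:8]=[C:7]=[CH:1][CH2:5][CH:2]=[O:4])cc1`, what does a reader of the bare structures foresee for the barrier, for the two changing bond lengths and for the place of the saddle point, and what does the calculation return on each?

The forecaster pictured a closed loop of the atoms O4, C8, C7, C1, C5 and C2 on first seeing the structures. In the drawing O4-C8 breaks and C5-C1 forms. C2-O4 rises to a double bond, and so the vinyl ether oxygen ends as the oxygen of an aldehyde. C8-C7 rises to a double bond, C7-C1 drops from a triple to a double bond, and C5-C2 drops to a single bond. The bromophenyl ring stands on C8, while C1 bears a hydrogen atom and C5 is a methylene end.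

The forecaster reasoned that bending the alkyne toward the geometry of an allene would cost energy and should push the barrier up. It reasoned that the bromophenyl group would steady whatever partial positive or radical character builds at C8 as its bond to oxygen stretches, so that the barrier should be pulled back down. The forecaster thought that neither C5 nor C1 would hinder the approach, since both carry only hydrogen. The stretched O4-C8 bond was expected to lie past its normal length, and the forecaster expected C5-C1 to stay long, because the aryl group should make the saddle point lean toward dissociation. Both bond changes were expected to be partial and of like extent, so the forecaster concluded that the saddle point would be central.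

Now to the computed geometry, where the reacting atoms form a ring of six atoms. For the new carbon-carbon contact the optimised saddle point has C5-C1 measuring 2.44 Å at the transition state, against C5-C1 measuring 1.51 Å at the product end of the path. On this distance, the blind forecast of 2.30 Å for C5-C1 at the transition state came out 0.14 Å too short, which counts as a hit. The ether bond starts with O4-C8 measuring 1.43 Å at the reactant end of the path, and the saddle point shows O4-C8 measuring 1.90 Å at the transition state. The forecast of 2.00 Å for O4-C8 came out 0.10 Å too long, which counts as a hit.

The energy comes next, and the convention has to be fixed: barriers are counted from the minimum at the reactant end of the path; unless something else is named they are given in electronic energy, in the gas phase, at ωB97M-V/def2-TZVP//B3LYP-D3(BJ)/def2-SVP. The climb from `C#C[C@@H](OC=C)c1ccc(Br)cc1` is a barrier in electronic energy above the minimum at the reactant end of the path at ωB97M-V/def2-TZVP//B3LYP-D3(BJ)/def2-SVP in the gas phase that comes to 29.6 kcal/mol. As to its height, the blind forecast of 27.0 kcal/mol for the barrier in electronic energy above the minimum at the reactant end of the path at ωB97M-V/def2-TZVP//B3LYP-D3(BJ)/def2-SVP in the gas phase came out 2.6 kcal/mol too low. The step to `O=CCC=C=Cc1ccc(Br)cc1` closes with a reaction energy of -25.4 kcal/mol in electronic energy between the minima at the two ends of the path at ωB97M-V/def2-TZVP//B3LYP-D3(BJ)/def2-SVP in the gas phase.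

How far have the bonds come at the top? For what follows, the charges are IAO charges and the bond orders are of Wiberg's kind, in the IAO basis, at B3LYP-D3(BJ)/def2-SVP. In the calculation C5-C1 stands at 23% of its change in bond order at the transition state, and O4-C8 stands at 53% of its change in bond order. The two changes are thus less alike in extent than the forecaster expected, with O4-C8 further along. Across the pair, the two forming and breaking bonds have made 38% of their change in bond order on average. Regarding the place of the saddle point on the path, the blind forecast that the transition state would be central does not hold: the saddle point is early.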